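The question is how high the barrier of the step `CC(C)(C)[CH2:9][S:5][S@@:1](C)=[O:6]>>C[S:1][OH:6].CC(C)(C)[CH:9]=[S:5]` lies and what its transition state looks like.

A forecaster saw the structures, the bonds that change, the level and the medium, and saw no number from the calculation. In the reactant `CC(C)(C)[CH2:9][S:5][S@@:1](C)=[O:6]`, the sulfinyl sulfur S1 carries a methyl group and the oxygen O6 and is bonded to S5. S5 is bonded to C9, which bears H9 and the tert-butyl group.

The step drawn here, read from left to right, is a syn elimination of a thiosulfinate over five centres, giving a thiocarbonyl compound and a sulfenic acid.

As drawn, the H9-O6 bond forms, and the H9-C9 and S5-S1 bonds break. C9-S5 rises to a double bond, and S1-O6 drops to a single bond. The reacting atoms form a ring of five atoms at the transition state. The products are `CSO` and `CC(C)(C)C=S`.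

The forecaster reasoned that a carbon-hydrogen bond had to be largely broken on the way to the top. It reasoned that the long and weak S5-S1 bond should ease that demand. The sulfinyl oxygen was thought to be a reasonably basic acceptor. The electron release of the tert-butyl group should help the developing thiocarbonyl. From that balance a single figure for the barrier was expected. The forecaster expected the transfer of H9 to be advanced but incomplete at the saddle point. The H9-C9 bond should be clearly stretched. The forecaster reasoned that H9-O6 should be somewhat shorter than H9-C9, since an oxygen-hydrogen bond was taken to be intrinsically short. The transition state should be central, with H9 roughly midway and S5-S1 partly broken.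

The calculation locates a saddle point with a single imaginary frequency of 1319i cm-1. The path runs in one stage. Within that mode, of the stretching of the three forming and breaking bonds in the imaginary mode, H9-O6 makes up 48%, and of the stretching of the three forming and breaking bonds in the imaginary mode, H9-C9 makes up 52%. Of the stretching of the three forming and breaking bonds in the imaginary mode, S5-S1 makes up 0%.

Barriers are counted from the minimum at the reactant end of the path; unless something else is named they are given in electronic energy, in the gas phase, at ωB97M-V/def2-TZVP//B3LYP-D3(BJ)/def2-SVP. The two ends of the path differ by a 16.6 kcal/mol reaction energy in electronic energy between the minima at the two ends of the path at ωB97M-V/def2-TZVP//B3LYP-D3(BJ)/def2-SVP in the gas phase. For the climb to the saddle point, the calculation gives a barrier of 27.3 kcal/mol in electronic energy above the minimum at the reactant end of the path at ωB97M-V/def2-TZVP//B3LYP-D3(BJ)/def2-SVP in the gas phase. The blind forecast of 27.0 kcal/mol for the barrier in electronic energy above the minimum at the reactant end of the path at ωB97M-V/def2-TZVP//B3LYP-D3(BJ)/def2-SVP in the gas phase lies 0.3 kcal/mol under the calculated value and counts as a hit.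

Now the geometry. The carbon-hydrogen bond goes from an H9-C9 distance of 1.11 Å at the reactant end of the path to an H9-C9 distance of 1.38 Å at the transition state. The forecast of 1.38 Å for H9-C9 is exactly the calculated value and counts as a hit. For the forming bond to oxygen, the path offers an H9-O6 distance of 0.98 Å at the product end of the path and an H9-O6 distance of 1.21 Å at the transition state. The forecast of 1.26 Å for H9-O6 is 0.05 Å longer than the calculated value and counts as a hit. The sulfur-sulfur bond goes from an S5-S1 distance of 2.26 Å at the reactant end of the path to an S5-S1 distance of 2.61 Å at the transition state. The ring of reacting atoms shows an angle H9-C9-S5-S1 of 4° at the transition state.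

The charges are IAO charges and the bond orders are of Wiberg's kind, in the IAO basis, at B3LYP-D3(BJ)/def2-SVP. The optimised saddle point has H9-O6 with a bond order of 0.47 at the transition state and H9-C9 with a bond order of 0.42. Beside these stands S5-S1 with a bond order of 0.39. The two bonds that stay in place have C9-S5 with a bond order of 1.38 and S1-O6 with a bond order of 1.09.

The charges on the atoms of the ring come next. The migrating atom starts as H9 with a charge of 0.15 e at the reactant end of the path and appears as H9 with a charge of 0.24 e at the transition state. The sulfinyl sulfur starts as S1 with a charge of 0.95 e at the reactant end of the path and appears as S1 with a charge of 0.67 e at the transition state. Its oxygen starts as O6 with a charge of -0.79 e at the reactant end of the path and appears as O6 with a charge of -0.64 e at the transition state.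

How far have the bonds come? H9-O6 stands at 55% of its change in bond order, and H9-C9 stands at 57% of its change in bond order. S5-S1 stands at 51% of its change in bond order. H9-C9 and H9-O6 are about equally far along at the transition state, and along the path H9-C9 and H9-O6 change together. The three forming and breaking bonds have made 54% of their change in bond order on average at the transition state. The three bonds give a synchronicity of 0.97 at the transition state. The blind forecast that the transition state would be central holds: the saddle point is central.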